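I start with the bonds in `C[C:4](=[CH2:1])[CH-:7][N+:5]#[C:2]c1c(F)c(F)c(F)c(F)c1F>>C[C:4]1=[CH:7][N:5]=[C:2](c2c(F)c(F)c(F)c(F)c2F)[CH2:1]1`. C2-C1 forms. C4-C1 drops to a single bond. C7-C4 rises to a double bond. C2-N5 drops from a triple to a double bond. No bond breaks outright: one molecule goes in and one comes out. As drawn, from left to right, this step is a 1,5-electrocyclisation of a C-vinyl nitrile ylide.

I read the reactant atom by atom. C7 bears one hydrogen and the formal minus charge. N5 bears the formal plus charge. N5 is bonded to C7 on one side and to C2 on the other, and the link to C2 is drawn triple. C2 carries the pentafluorophenyl group. C7 is also bonded to C4. C4 carries a methyl group and a double bond to C1, which is a methylene end. So the chain runs C1, C4, C7, N5, C2, and the two atoms of the new bond are its two ends.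

Now the product. The drawn product holds a five-membered ring of four carbons and one nitrogen. In it, C7 keeps its hydrogen and C1 keeps both of its hydrogens. C4 keeps the methyl group and C2 keeps the pentafluorophenyl group. N5 and C7 carry no formal charge there. Every atom of the reactant is still present, so I only have to track bonds.

That is all I can read off the drawing. The rest needs the calculation, and I take C2-C1 as my gauge. What follows is electronic energy at B3LYP-D3(BJ)/def2-SVP in the gas phase, with each barrier counted from the minimum at the reactant end of the path, wherever nothing else is named. The charges are IAO charges and the bond orders are of Wiberg's kind, in the IAO basis. The path runs in one stage.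

I look at the gap between C2 and C1. The point at 1% of the stretch of the path in which the bonds change has an electronic energy at B3LYP-D3(BJ)/def2-SVP in the gas phase of 8.7 kcal/mol above the minimum at the reactant end of the path, with 2.77 Å for C2-C1 (bond order 0.13).

Next I want the top of the climb. Where does the transition state lie? 31% of the stretch of the path in which the bonds change lies before the transition state. How high is the climb? The calculation gives a barrier of 11.9 kcal/mol at B3LYP-D3(BJ)/def2-SVP in the gas phase, in electronic energy, above the minimum at the reactant end of the path. Beside it stands a barrier of 9.8 kcal/mol at ωB97M-V/def2-TZVP//B3LYP-D3(BJ)/def2-SVP in the gas phase, in electronic energy, above the minimum at the reactant end of the path.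

Now C2-C1 at that saddle point. How far has it come? Early or late is judged here by the bond order: the forming bond has come 25% of its way at the transition state (early under 40%, late over 60%), which makes it early; the place on the way, in per cent of the stretch, is a second measure.

I keep my eye on the same bond. Where on the stretch is C2-C1 half changed? C2-C1 is half changed at 50% of the stretch of the path in which the bonds change.

I go back to the two atoms C2 and C1 once more. The point at 73% of the stretch of the path in which the bonds change has an electronic energy at B3LYP-D3(BJ)/def2-SVP in the gas phase of 6.2 kcal/mol below the minimum at the reactant end of the path, with 1.94 Å for C2-C1 (bond order 0.79). From the point at 73% of that stretch the energy has 36.5 kcal/mol yet to fall to the minimum at the product end of the path. The step as a whole comes out with a reaction energy of -42.7 kcal/mol at B3LYP-D3(BJ)/def2-SVP in the gas phase, in electronic energy, between the minima at the two ends of the path. B3LYP-D3(BJ)/def2-SVP puts this step's reaction energy too high: on the same geometries ωB97M-V/def2-TZVP gives -49.7 kcal/mol.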